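`c1ccc([N+:9](=[CH2:8])[O-:6])cc1.NC(=O)[CH:5]=[CH2:3]>>NC(=O)[C@H:5]1[CH2:8][N:9](c2ccccc2)[O:6][CH2:3]1`

`CC[N+:9](=[CH2:8])[O-:6].NC(=O)[CH:5]=[CH2:3]>>CC[N:9]1[CH2:8][C@@H:5](C(N)=O)[CH2:3][O:6]1`

Read from left to right, both reactions drawn here are of one class: each is a 1,3-dipolar cycloaddition of a nitrone to an alkene.

What stays the same in both reactions is the alkene partner and the reacting part of the nitrone. The alkene is acrylamide: its end carbon C3 carries two hydrogens, and C5 carries the carbamoyl group. The nitrone offers a chain of three atoms. C8 is a methylene end doubly bonded to N9, N9 bears the positive formal charge, and O6 bears the negative one. In the phenyl member and in the ethyl member, C8-C5 forms and O6-C3 forms. C8-N9 drops to a single bond, and C5-C3 drops to a single bond. The one group that changes is the substituent on N9: a benzene ring joined through one of its carbons in the phenyl member, and a chain of two carbons in the ethyl member. This group stands directly on N9, the middle atom of the nitrone. N9 forms neither of the two new bonds, but it is one end of C8-N9. Each product is a neutral saturated ring of five atoms, running N9, C8, C5, C3, O6 and back to N9, with the carbamoyl group on C5 and the phenyl or ethyl group on N9.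

At 1.0 kcal/mol or less a gap counts as too close to call; one set of geometries, from B3LYP-D3(BJ)/def2-SVP, serves both levels; electronic energy and the gas phase apply to every barrier here; either member's barrier starts from the separated molecules. The members are compared by their exo transition states, and the endo ones are left out.

The phenyl member's barrier stands at 6.6 kcal/mol and the ethyl member's at 10.0 kcal/mol at M06-2X/def2-TZVP: the phenyl member has the lower barrier, by 3.4 kcal/mol.

At ωB97M-V/def2-TZVP the barrier is 6.5 kcal/mol for the phenyl member and 9.9 kcal/mol for the ethyl member: the two lie 3.4 kcal/mol apart, and the phenyl member has the lower barrier.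

The change from M06-2X/def2-TZVP to ωB97M-V/def2-TZVP moves the phenyl member's barrier by -0.1 kcal/mol and the ethyl member's by -0.1 kcal/mol; the gap, the ethyl member's barrier less the phenyl member's, stays at +3.4 kcal/mol: unchanged to the tenth.

Over 268 counted pairs, made of 330 reactions of this class, the sizes of the moves have these medians: 0.7 kcal/mol for a barrier, 0.2 kcal/mol for a gap; for eight of ten gaps the move is 0.5 kcal/mol or less; where the gap is called at M06-2X/def2-TZVP, in 170 pairs, the order holds at ωB97M-V/def2-TZVP in 159, turns in none and is too close to call in 11; this pair is one of those counted.

When a further pair of the class is taken up, take the gap at M06-2X/def2-TZVP as the estimate of the gap at ωB97M-V/def2-TZVP, usually to within 0.5 kcal/mol; the barriers themselves move at least twice as far: 0.7 kcal/mol in the median against 0.2 kcal/mol; these numbers are on the change of level alone, not on how true either level is.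

Worked on this pair: a move of 0.0 kcal/mol, within the allowance of 0.5 kcal/mol; and the order stands: the lower barrier is the phenyl member's at M06-2X/def2-TZVP and at ωB97M-V/def2-TZVP.

How often such an estimate holds was counted on some computed cases of the class; for further cases it may hold less often.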